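`CC[N+:9](=[CH2:8])[O-:5].C1CC[C:2](=[S:3])C1`

Five atoms make the ring in which the bonds change here: C8, N9, O5, C2 and S3. The reaction as drawn is `CC[N+:9](=[CH2:8])[O-:5].C1CC[C:2](=[S:3])C1>>CC[N:9]1[CH2:8][S:3][C:2]2(CCCC2)[O:5]1`. The step drawn here, read from left to right, is a 1,3-dipolar cycloaddition of a nitrone to a thiocarbonyl group. Partner A is `[CH2:8]=[N+:9]([O-:5])CC`, which bears O5, C8 and N9, and partner B is `[S:3]=[C:2]1CCCC1`, which bears C2 and S3.

In partner A, N9 carries the ethyl group and a positive formal charge, and it holds the methylene end C8 by a double bond. O5 hangs on N9 and bears the negative formal charge. In partner B, C2 belongs to a five-membered carbon ring and holds S3 by a double bond. C2 carries no hydrogen, and C8 carries nothing beyond its two hydrogens.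

Two bonds have to form: C8-S3 and O5-C2. C8-N9 drops to a single bond, and S3-C2 drops to a single bond. N9-O5 is drawn single on both sides. On the right of the arrow, N9 is joined to C8, C8 to S3, S3 to C2, C2 to O5 and O5 back to N9. C2 now belongs to both rings, and the drawn product carries no formal charges.

That leaves plain questions. Does one new bond run ahead of the other? Which partner gives electrons? What does it cost to bend each partner into shape? How high is the climb, and where does the step end?

For the bonds, the charges are IAO charges and the bond orders are of Wiberg's kind, in the IAO basis, at B3LYP-D3(BJ)/def2-SVP. The optimised saddle point has 2.39 Å for C8-S3 and 2.03 Å for O5-C2 at the transition state. The product end of the path has a C8-S3 distance of 1.86 Å at the product end of the path and an O5-C2 distance of 1.46 Å. How far has each new bond come? The two forming bonds have made 42% of their change in bond order on average at the transition state, and at the transition state, O5-C2 and C8-S3 are about equally far along. Along the path C8-S3 and O5-C2 change together, and the path has a single stage. Among the bonds already present, the saddle point shows C8-N9 with a bond order of 1.41 at the transition state, S3-C2 with a bond order of 1.41 and N9-O5 with a bond order of 1.17. And its place between the two ends of the path? The saddle point is central.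

Now the electrons. Partner A has given up 0.06 e of charge at the transition state, and partner B has taken up 0.06 e of charge at the transition state. On the orbital side, the gap from the HOMO of partner A to the LUMO of partner B at B3LYP-D3(BJ)/def2-SVP, 4.3 eV, is smaller than the gap from the HOMO of partner B to the LUMO of partner A at B3LYP-D3(BJ)/def2-SVP, 5.0 eV.

Now the energies: energies are given in free energy (low modes after Grimme, 1 M) at ωB97M-V/def2-TZVP//B3LYP-D3(BJ)/def2-SVP in the gas phase, unless something else is named, and a barrier is counted from the separated molecules. The price of bending each partner comes next: the electronic distortion energy of partner B at B3LYP-D3(BJ)/def2-SVP in the gas phase, 9.5 kcal/mol, is smaller than that of partner A, 10.6 kcal/mol. Against that cost stands an electronic interaction energy of -25.9 kcal/mol between the two distorted partners at the transition state at B3LYP-D3(BJ)/def2-SVP in the gas phase. For the climb itself, the calculation arrives at a barrier in free energy (low modes after Grimme, 1 M) above the separated molecules at ωB97M-V/def2-TZVP//B3LYP-D3(BJ)/def2-SVP in the gas phase that comes to 12.6 kcal/mol. The computed step ends with a reaction energy in free energy (low modes after Grimme, 1 M) between the separate, relaxed molecules of the two sides at ωB97M-V/def2-TZVP//B3LYP-D3(BJ)/def2-SVP in the gas phase that comes to -15.1 kcal/mol.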